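`FC(F)(F)[C:5](=[O:4])[CH-:6][N+:1]#[C:3]c1ccccc1`

Notes to self on this one. The trifluoromethyl group sits on the carbonyl carbon C5, with O4 as its oxygen; the phenyl ring sits on C3; and C6, with one hydrogen and the formal negative charge, links C5 to N1, which holds the formal positive charge: `FC(F)(F)[C:5](=[O:4])[CH-:6][N+:1]#[C:3]c1ccccc1>>FC(F)(F)[c:5]1[o:4][c:3](-c2ccccc2)[n:1][cH:6]1`. The step drawn here, read from left to right, is a ring closure of a C-acyl nitrile ylide to an oxazole.

Reading the two sides: O4 and C3 share no bond on the left, and C3-O4 forms as the one new bond drawn. C5-O4 drops to a single bond and C6-C5 rises to a double bond. C3-N1 is drawn triple on the left and stands in the ring on the right. The right-hand molecule has a five-membered ring, with the phenyl ring and the trifluoromethyl group both still attached to it.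

The saddle point and the minima on both sides were optimised at B3LYP-D3(BJ)/def2-SVP, and every other level here is a single point on those geometries. Open questions for this step: how high is the barrier at the geometry's own level, what do the other two levels give on the same structures, and how far does each number sit from the geometry's own?

The setting, unless another is named: electronic energy, B3LYP-D3(BJ)/def2-SVP, the gas phase, with a barrier measured from the reactant at its lowest located minimum. Closing C3-O4 at the geometry's own level takes a barrier of 1.4 kcal/mol at B3LYP-D3(BJ)/def2-SVP in the gas phase, in electronic energy, above the reactant at its lowest located minimum. The single point with the dispersion term left off comes out at a barrier of 2.3 kcal/mol at B3LYP/def2-SVP//B3LYP-D3(BJ)/def2-SVP in the gas phase, in electronic energy, above the reactant at its lowest located minimum. The remaining single point, with its own functional and basis set, comes out at a barrier of 1.7 kcal/mol at ωB97X-D/6-311+G(d,p)//B3LYP-D3(BJ)/def2-SVP in the gas phase, in electronic energy, above the reactant at its lowest located minimum.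

Now the whole way across, from the ylide on the left to the oxazole on the right. The geometry's own level has a -38.8 kcal/mol reaction energy at B3LYP-D3(BJ)/def2-SVP in the gas phase, in electronic energy, between the reactant and the product, each at its lowest located minimum. The single point with the dispersion term left off has a -38.2 kcal/mol reaction energy at B3LYP/def2-SVP//B3LYP-D3(BJ)/def2-SVP in the gas phase, in electronic energy, between the reactant and the product, each at its lowest located minimum. The remaining single point has a -43.5 kcal/mol reaction energy at ωB97X-D/6-311+G(d,p)//B3LYP-D3(BJ)/def2-SVP in the gas phase, in electronic energy, between the reactant and the product, each at its lowest located minimum.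

Back to the barrier, and how far each level sits from the geometry's own. Taking the dispersion term on its own, at B3LYP-D3(BJ)/def2-SVP, in electronic energy, the D3(BJ) dispersion term moves the barrier, counted from the reactant at its lowest located minimum, by 0.9 kcal/mol: the two values count as about the same. For the remaining single point, from B3LYP-D3(BJ)/def2-SVP to ωB97X-D/6-311+G(d,p)//B3LYP-D3(BJ)/def2-SVP the barrier, counted from the reactant at its lowest located minimum, moves by 0.3 kcal/mol: the two values count as about the same; both barriers are in electronic energy in the gas phase.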